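`C=[CH:4]O.N=[C:7](N)[NH2:9]`

The bonds at issue are C7-C4, N9-H4, C4-H4 and C7-N9, in the reaction `C=[CH:4]O.N=[C:7](N)[NH2:9]>>[H]/N=[C:7](\N)[C:4](=C)O.[NH3:9]`. What changes in this step is this: a carbon-carbon bond forms, a hydrogen-nitrogen bond forms, a carbon-hydrogen bond breaks and a carbon-nitrogen bond breaks; the class of this step holds steps that start from two molecules, taken from a public data set and computed anew, that share one pattern of such changes with it. In the steps of one class the same bonds change and the same ones share an atom; the members have at most 10 non-hydrogen atoms.

One molecule, `C=[CH:4]O`, is vinyl alcohol, an enol with two carbons. Its reacting carbon C4 is the carbon of the double bond that bears the hydroxyl group, and the hydrogen H4 sits on the same carbon; the other end of the double bond is a methylene end. The other molecule, `N=[C:7](N)[NH2:9]`, is guanidine. Its central carbon C7 carries three nitrogens: an imino nitrogen joined by a double bond, an amino nitrogen, and the amino nitrogen N9, which is the reacting one. Neither molecule has a ring or a formal charge. In the step, C4-H4 breaks and N9-H4 forms, while C7-N9 breaks, which releases N9 with three hydrogens as ammonia, `[NH3:9]`. The new bond C7-C4 links the two carbon frameworks in `[H]/N=[C:7](\N)[C:4](=C)O`: C4 now bears the hydroxyl group, the methylene end and C7, and C7 bears the imino nitrogen, the amino nitrogen and C4. At the saddle point the reacting atoms C4, H4, N9 and C7 form a ring of four atoms.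

Both barriers are electronic energies in the gas phase, counted from the separated molecules, on geometries from B3LYP-D3(BJ)/def2-SVP. At B3LYP/def2-SVP this step's barrier is 73.9 kcal/mol, at B3LYP-D3(BJ)/def2-SVP 68.7 kcal/mol: a move by -5.2 kcal/mol. Among the 130 steps of its class computed alike the median move is -6.1 kcal/mol; between -7.7 kcal/mol and -4.8 kcal/mol lie eight of ten: this step lies inside that span. The rule to carry over to a next step of this class computed alike: barrier at B3LYP/def2-SVP plus the class's median gives the barrier at B3LYP-D3(BJ)/def2-SVP, within 1.6 kcal/mol for eight of ten or more of the steps counted. If nothing is added, this step's barrier at B3LYP/def2-SVP is 5.2 kcal/mol off the one at B3LYP-D3(BJ)/def2-SVP; adding the median gives 67.8 kcal/mol and leaves 0.9 kcal/mol: within the allowance. This step belongs to the 130 steps counted.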